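I start where the forecaster started, with `C[c:1]1[o:2][n:8][c:4](N)[c:3]1O` alone on the page. A ring of five atoms as drawn, with a methyl group on C1, a hydroxyl group on C3 and an amino group on C4. The products are `[NH2+]=[C-:4][N:8]=[O:2]` and `C[C:1]#[C:3]O`. Two ring bonds are cut: C1-O2 breaks and C3-C4 breaks. That leaves a two-carbon piece and a three-atom piece made of C4, N8 and O2.

Now the forecaster's line of thought. The forecaster reasoned that opening this ring would cost the stabilisation of the cyclic pi system on top of two sigma bonds. It reasoned that the new triple bond and the new nitrogen-oxygen double bond would pay back only part of that. The forecaster pictured the three-atom fragment as an amino-stabilised carbene with a nitroso group, and it thought this a species of very high energy. The hydroxyalkyne was thought to be costly as well. The forecaster concluded that the products would lie high above the ring, so that the transition state should be late and product-like. Both breaking bonds were expected to be long there. For C1-O2 the forecaster argued that it should be the weaker and more polar of the two bonds, and it guessed a marked stretch. For C3-C4 the forecaster expected a slightly greater stretch, since it thought a carbon-carbon bond would need more elongation before it is gone. The amino group was expected to ease the barrier somewhat by stabilising the developing carbene centre at C4. The hydroxyl group on C3 was expected to help the forming triple bond a little. The methyl group was, to the forecaster, a spectator. The barrier was expected to sit close to the energy of the costly products.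

I go to the geometry. I commit to the carbon-carbon bond as my opening check. The optimised ring has C3-C4 measuring 1.44 Å at the reactant end of the path, and the saddle point has C3-C4 measuring 2.26 Å at the transition state. On that distance, the forecast of 2.15 Å for C3-C4 came out 0.11 Å too short, which counts as a hit.

Next bond. I find C1-O2 measuring 1.35 Å at the reactant end of the path, and then C1-O2 measuring 2.46 Å at the transition state. The forecast of 2.05 Å for C1-O2 came out 0.41 Å too short. The guess that C3-C4 would show the slightly greater stretch does not hold: C1-O2 stretches more.

How much bonding remains? A convention is needed here: by bond order is meant the Wiberg bond order in the IAO basis, by charge the IAO charge, at B3LYP-D3(BJ)/def2-SVP. The saddle point keeps C3-C4 with a bond order of 0.19 at the transition state and C1-O2 with a bond order of 0.14. In the two-carbon fragment I see C3-C1 with a bond order of 2.51. In the three-atom fragment there are C4-N8 with a bond order of 2.04 and O2-N8 with a bond order of 1.40. Oxygen carries a charge of -0.18 e on O2 at the reactant end of the path and a charge of -0.36 e on O2 at the transition state.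

How far along is all this? In the calculation, on average the two breaking bonds stand at 85% of their change in bond order. As to where the saddle point lies, the blind forecast that the transition state would be late holds: the saddle point is late.

Now the energies, and a convention for them too: the level is M06-2X/def2-TZVP//B3LYP-D3(BJ)/def2-SVP in the gas phase and the energies are given in electronic energy, unless something else is named; a barrier is counted from the minimum at the reactant end of the path. The far end of the path gives a reaction energy of 86.8 kcal/mol in electronic energy between the minima at the two ends of the path at M06-2X/def2-TZVP//B3LYP-D3(BJ)/def2-SVP in the gas phase. The height of the saddle point is my remaining question. One computed answer is a 98.0 kcal/mol barrier in electronic energy above the minimum at the reactant end of the path at B3LYP-D3(BJ)/def2-SVP in the gas phase. Another is a 107.1 kcal/mol barrier in electronic energy above the minimum at the reactant end of the path at ωB97M-V/def2-TZVP//B3LYP-D3(BJ)/def2-SVP in the gas phase. The value I keep is a 104.0 kcal/mol barrier in electronic energy above the minimum at the reactant end of the path at M06-2X/def2-TZVP//B3LYP-D3(BJ)/def2-SVP in the gas phase. Against that figure, the blind forecast of 68.0 kcal/mol for the barrier in electronic energy above the minimum at the reactant end of the path at M06-2X/def2-TZVP//B3LYP-D3(BJ)/def2-SVP in the gas phase came out 36.0 kcal/mol too low.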